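`CC(=O)OC[N+:3]([BH3-:5])=[C:8](C)C`

Bonds to make and break, for my own reference: H5-C8 forms and B5-H5 breaks in `CC(=O)OC[N+:3]([BH3-:5])=[C:8](C)C>>CC(=O)OC[N:3]([BH2:5])[CH:8](C)C`. The step drawn here, read from left to right, is a hydride shift from boron to carbon in the Lewis adduct of a borane and an imine. The step starts from the Lewis adduct of the borane and the imine, and the B-N bond stays; the saddle point and the path are computed here for that adduct alone, in the gas phase.

Reactant side, starting at boron. B5 carries three hydrogens, H5 among them, along with a formal negative charge, and its fourth bond goes to N3. N3 carries the formal positive charge. Its three partners are B5, C8 and a methylene carbon. That methylene is tied through an oxygen to the acetyl carbonyl carbon, making the substituent on nitrogen an acetate ester on a one-carbon link. N3 and C8 are joined by a double bond, and C8 bears two methyl groups and no hydrogen.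

Product side. B5 has two hydrogens and no formal charge. N3 has no formal charge either and three single bonds, to B5, C8 and the methylene carbon. C8-N3 drops to a single bond. C8 now has four single bonds: to N3, to the former H5 and to the two methyl carbons.

The geometries are those optimised in the gas phase, and a solvent model enters by single-point energies on them; one level serves throughout, B3LYP-D3(BJ)/def2-SVP, and the energies are electronic; barriers are heights above the reactant at its lowest located minimum. From the gas phase to a conductor-like polarizable continuum model of acetonitrile this step's barrier goes from 25.3 kcal/mol to 28.6 kcal/mol: the change of medium shifts the barrier by +3.3 kcal/mol. Among the steps counted for the class, 108 in all, the barrier shifts by a median of +2.7 kcal/mol, in eight of ten steps by +1.9 kcal/mol to +3.3 kcal/mol; this step, itself counted, lies at the upper edge of that span. Turning to a further step of this class, add 2.7 kcal/mol to the value in the gas phase, and the result estimates that step's barrier in the conductor-like model of acetonitrile; the margin on that is 0.8 kcal/mol (so far does the span reach from its median); the margin speaks of the shift alone and leaves open whether the continuum model is right. On the present step 25.3 kcal/mol plus 2.7 kcal/mol comes out at 28.0 kcal/mol; the calculation in the conductor-like model of acetonitrile gives 28.6 kcal/mol, so that 0.6 kcal/mol lies between the two, inside the margin; had nothing been added, 3.3 kcal/mol would lie between the two.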